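`C[C:5]1=[C:9](F)[CH2:1][S:7](=O)(=O)[CH2:2]1>>C[C:5]([C:9](F)=[CH2:1])=[CH2:2].O=[S:7]=O`

`CC(C)O[C:9]1=[C:5](C)[CH2:2][S:7](=O)(=O)[CH2:1]1>>CC(C)O[C:9]([C:5](C)=[CH2:2])=[CH2:1].O=[S:7]=O`

Each of the two reactions drawn here, read from left to right, is a cheletropic loss of sulfur dioxide from a 3-sulfolene to a diene.

The single change between the two structures is the group on C9: the fluoro member carries a fluorine atom there, the isopropoxy member an isopropoxy group bound through its oxygen. Each reactant is a cyclic sulfone whose five-membered ring holds four carbons and one sulfur, and the sulfur bears two oxygens. Within that ring, S7 is bonded to the methylene carbons C1 and C2, while C5 and C9 are joined by the ring double bond; C5 carries a methyl group. In both reactions C1-S7 and C2-S7 break, and no bond forms between atoms that were apart. C1-C9 rises to a double bond, C5-C2 rises to a double bond, and C9-C5 drops to a single bond. The varied group stands on C9, an atom of the ring double bond that keeps all its neighbours; C9 lies directly next to C1, one of the two carbons that lose their bond to S7. The products are sulfur dioxide and an open diene with methylene ends C1 and C2, the methyl group on C5 and the varied group on C9.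

No structure is optimised anew for the other kind of energy: geometries and harmonic frequencies are those of B3LYP-D3(BJ)/def2-SVP; every barrier below is computed at B3LYP-D3(BJ)/def2-SVP in the gas phase; gaps of 1.0 kcal/mol or less are left uncalled; either member's barrier starts from the reactant at its lowest located minimum; to get the zero-point-corrected energy, the harmonic vibrations' zero-point energy is added to the electronic energy.

In electronic energy, the fluoro member has a barrier of 20.0 kcal/mol and the isopropoxy member one of 18.0 kcal/mol; the gap is 2.0 kcal/mol, and the lower barrier is the isopropoxy member's.

In the zero-point-corrected energy one finds a barrier of 17.7 kcal/mol for the fluoro member and of 16.3 kcal/mol for the isopropoxy member, a gap of 1.4 kcal/mol with the isopropoxy member as the lower.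

The fluoro member's barrier moves by -2.3 kcal/mol from electronic energy to the zero-point-corrected energy, the isopropoxy member's by -1.7 kcal/mol; the gap between the two, counted as the isopropoxy member's barrier less the fluoro member's, changes from -2.0 kcal/mol to -1.4 kcal/mol, by 0.6 kcal/mol.

For the 397 pairs counted in this class, which 293 reactions make up, a gap moves by 0.2 kcal/mol in the median where a barrier moves by 1.9 kcal/mol (sizes alone), and by 0.3 kcal/mol or less in eight pairs of ten; where the gap is called in electronic energy, in 225 pairs, the order holds in the zero-point-corrected energy in 211, turns in none and is too close to call in 14; the count takes in this pair too.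

As for a further pair of this class, the gap in electronic energy carries over to the zero-point-corrected energy as it is, within 0.3 kcal/mol in eight cases of ten; a barrier by itself moves by 1.9 kcal/mol in the median, at least twice as far as a gap (0.2 kcal/mol); the 0.3 kcal/mol comes from the spread of the gaps' moves and says nothing of the error of the harmonic treatment.

With 0.6 kcal/mol, the move of this pair's gap lies beyond the allowance of 0.3 kcal/mol; the pair's order holds: the isopropoxy member has the lower barrier in electronic energy and in the zero-point-corrected energy.

How often such an estimate holds was counted on some computed cases of the class; for further cases it may hold less often.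

Outside that comparison, on the same geometries, the more reliable ωB97M-V/def2-TZVP gives electronic barriers of 33.9 kcal/mol for the fluoro member and 31.7 kcal/mol for the isopropoxy member.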